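Let us begin with what the drawings give us. On the board stands `[H]/N=[CH:8]\[CH3:5]`, with H8 on C8 and H5 on its methyl carbon, C5. Facing it we draw an alkene, and the two alkenes differ at one place. In the hydrogen member, `[CH2:3]=[CH:6]C`, C6 carries one methyl group and a hydrogen; in the methyl member, `[CH2:3]=[C:6](C)C`, C6 carries two methyl groups. C3 is a methylene end in both.

Two bonds form, C6-H8 and C3-H5, and two break, C8-H8 and C5-H5. C5-C8 rises to a double bond and C6-C3 drops to a single bond. The reacting atoms form a ring of six atoms at the transition state. The group we change therefore stands directly on C6, an atom that gains a bond.

The forecaster pictured H8 as the hydride-like hydrogen and H5 as the proton-like one. Positive charge should then gather on C6, and a methyl group there should stabilise it. The forecaster judged that bringing C8 close to a carbon with two methyl groups would cost less than this electronic help would bring. The forecaster concluded that the methyl member would have the lower barrier and would lie below the other by a definite gap.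

Energies are given in electronic energy at ωB97M-V/def2-TZVP//B3LYP-D3(BJ)/def2-SVP in the gas phase, unless something else is named, and a barrier is counted from the complex of the two partners. On the ordering of the two members, the blind forecast that the methyl member would have the lower barrier does not hold: the barrier in electronic energy above the complex of the two partners at ωB97M-V/def2-TZVP//B3LYP-D3(BJ)/def2-SVP in the gas phase for the methyl member, 67.8 kcal/mol, is higher than that for the hydrogen member, 65.1 kcal/mol. The blind forecast of 1.5 kcal/mol for the gap by which the methyl member would lie below the other, both barriers taken in electronic energy above the complex of the two partners at ωB97M-V/def2-TZVP//B3LYP-D3(BJ)/def2-SVP in the gas phase, came out 4.2 kcal/mol too large. Going from one member to the other, the barrier in electronic energy above the complex of the two partners at ωB97M-V/def2-TZVP//B3LYP-D3(BJ)/def2-SVP in the gas phase of the methyl member lies 2.7 kcal/mol above that of the hydrogen member.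

Now we turn to the two saddle points. Bond orders are Wiberg bond orders in the IAO basis and charges are IAO charges, at B3LYP-D3(BJ)/def2-SVP. We begin at C6, the carbon carrying the change. H8-C6 at the transition state of the hydrogen member, 1.36 Å, and C6-H8 at the transition state of the methyl member, 1.39 Å, are about the same. The other forming bond is C3-H5. H8-C6 at the transition state of the hydrogen member, 1.36 Å, and H5-C3, 1.34 Å, are about the same, while C3-H5 at the transition state of the methyl member, 1.31 Å, is shorter than C6-H8, 1.39 Å.

Then we move to the imine side and ask about C5-H5. C5-H5 at the transition state of the hydrogen member, 1.45 Å, is shorter than that bond at the transition state of the methyl member, 1.50 Å. Within each member we set it beside C8-H8: C5-H5 at the transition state of the hydrogen member, 1.45 Å, is longer than C8-H8, 1.34 Å, and C8-H8 at the transition state of the methyl member, 1.31 Å, is shorter than C5-H5, 1.50 Å. As for progress, at the transition state of the hydrogen member, C5-H5 and C8-H8 are about equally far along. In the methyl member we compare the two bonds to H5: C5-H5 and C3-H5 are about equally far along at the transition state of the methyl member. Along the path as a whole, the transition state is central in both members.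

Back at C6, we read off the charge: the charge on C6 at the transition state of the methyl member, 0.02 e, is more positive than that at the transition state of the hydrogen member, -0.14 e. On its neighbour C3, the charge on C3 at the transition state of the hydrogen member, -0.37 e, and that at the transition state of the methyl member, -0.37 e, are about the same.

At the end of the path, the reaction energy in electronic energy between the minima at the two ends of the path at ωB97M-V/def2-TZVP//B3LYP-D3(BJ)/def2-SVP in the gas phase for the hydrogen member, 3.3 kcal/mol, is lower than that for the methyl member, 6.7 kcal/mol.

The geometries come with barriers of their own, and we write those up beside the others. The hydrogen member has a barrier for the hydrogen member of 57.3 kcal/mol in electronic energy above the complex of the two partners at B3LYP-D3(BJ)/def2-SVP in the gas phase. The methyl member has a barrier for the methyl member of 59.9 kcal/mol in electronic energy above the complex of the two partners at B3LYP-D3(BJ)/def2-SVP in the gas phase.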